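The drawing `C[N-:3][N+:4]#[C:7]C(F)(F)F.CC(=O)OC[C:6]#[C:1]C>>CC(=O)OC[c:6]1[n:3](C)[n:4][c:7](C(F)(F)F)[c:1]1C` puts a group on each of the four atoms that gain a new bond. As drawn, from left to right, this step is a 1,3-dipolar cycloaddition of a nitrile imine to an alkyne. The nitrile imine is a chain of three atoms, N3, N4 and C7. N3 carries a methyl group and the formal negative charge, N4 carries the formal positive charge, and C7, joined to N4 by a triple bond, carries a trifluoromethyl group. The alkyne is an acetate ester. Its triple bond joins C6 and C1; C1 carries a methyl group, and C6 carries a methylene group whose oxygen belongs to the acetate. The two alkyne carbons bear different groups, and the drawing shows one of the two ways in which the partners can meet. The product side holds one molecule, a pyrazole. C7-C1 forms between the carbon with the trifluoromethyl group and the carbon with the methyl group. N3-C6 forms between the nitrogen with the methyl group and the carbon with the acetate side chain. These two new bonds close a ring of five atoms: N3, N4, C7, C1 and C6. N4 is the one ring atom that carries no group. No bond breaks outright, but both triple bonds are gone: C1-C6 and C7-N4 are drawn as ring bonds of the pyrazole. The formal charges on N3 and N4 are gone as well, and the product is drawn neutral. The class is one in which two molecules become one; a single level serves throughout, B3LYP-D3(BJ)/def2-SVP in the gas phase, for geometries and harmonic frequencies too; both reaction energies are differences between the separate, relaxed molecules of the two sides, product side less reactant side; each species counts as an ideal gas at 1 atm, 298.15 K. This step has an electronic reaction energy of -118.1 kcal/mol; in free energy it stands at -95.1 kcal/mol: a correction of +23.0 kcal/mol. Two molecules end as one, so free motion has turned into vibration: the entropy term alone comes to +18.9 kcal/mol; beside the entropy term stands +4.1 kcal/mol of zero-point energy and thermal enthalpy. Class aside, over 22,021 computed steps in which two molecules become one, none larger than 28 non-hydrogen atoms, the corrections have their median at +18.1 kcal/mol; +16.1 kcal/mol to +19.7 kcal/mol holds four in five; so a step of no known class is estimated by its electronic reaction energy plus 18.1 kcal/mol, with 2.0 kcal/mol as the margin. The margin is too narrow for some kinds of joining, though, whose correction is only about 15 kcal/mol. Among 384 counted steps of this class the median correction is +20.0 kcal/mol; +18.5 kcal/mol to +21.5 kcal/mol holds four in five; this step lies over that range. To estimate the reaction energy in free energy of a further step of this class, add 20.0 kcal/mol to its electronic reaction energy and allow 1.5 kcal/mol, as far as that range reaches from the median; such a margin covers the correction alone and says nothing of how accurate either reaction energy is. On this step, by the count of molecules alone, -118.1 kcal/mol plus 18.1 kcal/mol gives -100.0 kcal/mol, 4.9 kcal/mol from the computed -95.1 kcal/mol: outside the count's margin of 2.0 kcal/mol. By the class's median, -118.1 kcal/mol plus 20.0 kcal/mol, the estimate for this step is -98.1 kcal/mol: a gap of 3.0 kcal/mol to the computed -95.1 kcal/mol, outside the class's margin of 1.5 kcal/mol; the nearer estimate is the class's.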